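The bonds to be made and broken can be read from the labels in `c1ccc(O/[CH:7]=[CH:1]\[O:4][CH2:6][CH:2]=[CH2:3])cc1>>c1ccc(O[C@H:7]([CH2:3][CH:2]=[CH2:6])[CH:1]=[O:4])cc1`: C7-C3 forms and O4-C6 breaks. The step drawn here, read from left to right, is a Claisen-type [3,3]-sigmatropic rearrangement of an allyl vinyl or allyl aryl ether, sulfide or amine.

The reactant is an open chain with a benzene ring at one end. A phenoxy group sits on C7, and C7 is joined by a double bond to C1. C1 carries O4, the ether oxygen, and each of C7 and C1 bears one hydrogen. The phenoxy oxygen on C7 and O4 on C1 are drawn on the same side of that double bond. O4 is bonded to the methylene carbon C6, C6 is bonded to C2, and C2 is joined by a double bond to the terminal methylene carbon C3. The vinyl part of the ether is therefore C7 and C1, the allyl part is C6, C2 and C3, and O4 links the two parts.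

Read as a chain, the reacting atoms run C7, C1, O4, C6, C2, C3. Its two ends, C7 and C3, are the atoms of the new bond, and the bond that breaks, O4-C6, is the central link. The two links on either side of the change adjust their orders as the drawings show. C1-O4 rises to a double bond, which makes O4 the carbonyl oxygen of an aldehyde. C7-C1 drops to a single bond. C6-C2 rises to a double bond, and C2-C3 drops to a single bond. At the saddle point the reacting atoms form a ring of six atoms, in a boat shape.

In the product, C7 is a saturated carbon with four different groups: its hydrogen, the phenoxy group, the formyl group made up of C1 and O4, and an allyl group attached through C3. C7 is drawn as a stereocentre with one defined configuration. C6, once bonded to oxygen, is now the terminal methylene carbon of the new alkene. The phenoxy group stays on C7 throughout, with none of its own bonds on the list of those that change, and C6, C2 and C3 carry hydrogens alone.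

A bond's progress is the share made of its change in Wiberg bond order from end to end of the path; the energies, electronic, in the gas phase, at B3LYP-D3(BJ)/def2-SVP, count from the minimum at the reactant end of the path. This step's barrier is 28.2 kcal/mol and its reaction energy -12.5 kcal/mol. The saddle point has C7-C3 at 2.48 Å (bond order 0.26) and O4-C6 at 2.12 Å (bond order 0.29). 48%: so far, on the mean, the two forming and breaking bonds have come at the saddle point; over 2,117 steps of the class, computed alike, the median is 44%, and the middle eight tenths run from 37% to 54%: this step lies inside that span. Of these steps the half with a reaction energy of -16.3 kcal/mol or under has its saddle points at a median of 41%, the other half at 46%: in this class the bonds have come less far at the saddle points of the more downhill steps; this step is of the less downhill half. Its class beside two others computed alike, in the order of their median reaction energies; each gives that median and the median of how far the bonds have come at the saddle points: 46 steps of the kind a 1,3-dipolar cycloaddition of a nitrile ylide to an alkyne: -91.5 kcal/mol, 16%; this step's own class, 2,117 steps: -16.3 kcal/mol, 44%; 90 steps of the kind a retro-Diels-Alder loss of an alkyne from a 7-oxanorbornadiene to a furan: +11.2 kcal/mol, 60%.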